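On seeing `c1c(ccc(c1)O[C@@H:4](C)C(NN)=O)Oc1nc2cc(ccc2nc1)Cl.O=C1[N:9](C(=O)c2c1cccc2)[O:5]>>O=C([C:4](Oc1ccc(cc1)Oc1nc2c(nc1)ccc(Cl)c2)C)NN.[OH:5][N:9]1C(c2ccccc2C1=O)=O` the forecaster reasoned that C4 was unusually well suited to give up its hydrogen H4. This is a hydrogen atom transfer to the phthalimide N-oxyl radical. The forecaster had the structures, the changing bonds, the method and what was asked, and no number.

What should weaken C4-H4? The forecaster reasoned that the aryloxy oxygen on C4 would donate a lone pair into the developing radical centre. It expected the hydrazide carbonyl to accept spin density. The C4-H4 bond should then lie well below an ordinary tertiary carbon-hydrogen bond in strength, at about the level of a benzylic bond.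

How high should the barrier be? The electrophilic oxyl should draw charge from the substrate at the saddle point, and the oxygen on C4 should help that. The neighbouring carbonyl was thought to work slightly against it. Aligning the substituents with the breaking bond should cost some reorganisation. Attraction between the partners should add to the climb, and stiffening of soft modes should add a little more. The forecaster concluded with a single free energy figure.

What should the transition state look like? The forecaster pictured a stretched C4-H4 bond beside a forming H4-O5 bond. The forecaster argued that H4-O5 should be the shorter of the two because oxygen-hydrogen bonds are intrinsically shorter.

In what follows, values are gas-phase free energy (low modes after Grimme, 1 atm and 298 K), counted from the complex of both partners. A neural network potential named OrbMol v2 produced geometries and energies. The potential was fitted to ωB97M-V with def2-TZVPD. A small network taught on like steps at the potential's target DFT level adjusted the electronic energies and left the geometries unchanged.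

How do the two sides of the step compare? The step carries a reaction energy of 12.2 kcal/mol between the minima at either end, the products staying together as one complex.

What is the barrier? The calculation arrives at a 21.3 kcal/mol barrier. The blind guess of 11.0 kcal/mol for the barrier lies 10.3 kcal/mol under the calculated value. The start is one located arrangement of the partners, in one conformer, which need not be the lowest.

What becomes of N9-O5 in the oxyl? The optimised structures show N9-O5 measuring 1.25 Å in the path's first minimum, N9-O5 measuring 1.33 Å in the transition structure and N9-O5 measuring 1.36 Å at the product end of the path.

How far has C4-H4 stretched? The reactant has C4-H4 at 1.09 Å at the path's start. The optimised saddle point shows C4-H4 measuring 1.30 Å. The forecast of 1.28 Å for C4-H4 is 0.02 Å shorter than the calculated value.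

And the new bond H4-O5? The product has H4-O5 measuring 0.98 Å at the path's product end. The saddle point has H4-O5 at 1.25 Å. The guess of 1.24 Å for H4-O5 is 0.01 Å shorter than the calculated value. The drawing leaves out a hydrogen bond from a hydrogen on nitrogen that stays on its atom to a carbonyl oxygen (two bonds from N9), present at all three points. The correction enters the electronic energy only, and the thermal terms are the potential's own.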